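Groups at the reacting atoms, as drawn in `CC[C:5]#[N+:6][CH-:4][CH:3]=[C:8](C)[CH3:9]>>CC/[CH:5]=[N:6]/[CH:4]=[CH:3]\[C:8](C)=[CH2:9]`: C5 carries an ethyl group and is triple-bonded to N6, and C9 is a methyl group on C8, which also carries a second methyl group and is double-bonded to C3. As drawn, from left to right, this step is a [1,6] shift of hydrogen from a methyl group, cis to the dipole on the far carbon of the vinyl group, to the nitrile carbon of a C-vinyl nitrile ylide, giving a 2-azatriene. The formal charges in the reactant sit on N6, positive, and C4, negative, and C4 and C3 each bear one hydrogen. H9 starts on C9, as one of three hydrogens there. The H9-C9 bond breaks and the H9-C5 bond forms in the same step, leaving C9 a methylene end. C9-C8 rises to a double bond, C3-C4 rises to a double bond, and C8-C3 drops to a single bond. The product carries no formal charges; C5 now bears the former H9 and the ethyl group, with a double bond to N6. Counted from the reactant at its lowest located minimum: electronic energies, gas phase, geometries from B3LYP-D3(BJ)/def2-SVP throughout. This step's barrier reads 17.0 kcal/mol at M06-2X/def2-TZVP and 15.8 kcal/mol at ωB97M-V/def2-TZVP, a move by -1.2 kcal/mol. The moves of 166 steps computed alike in its class have the median -1.0 kcal/mol; eight of ten of those steps lie between -1.5 kcal/mol and -0.7 kcal/mol: this step lies inside that span. For a next step computed alike expect the barrier at ωB97M-V/def2-TZVP within 0.5 kcal/mol of its barrier at M06-2X/def2-TZVP plus the class's median: the sum lay that near in eight of ten or more of the steps counted. This step itself: 17.0 kcal/mol at M06-2X/def2-TZVP against 15.8 kcal/mol at ωB97M-V/def2-TZVP, 1.2 kcal/mol apart; with the median added 16.0 kcal/mol, 0.2 kcal/mol apart: within the allowance. This step belongs to the 166 steps counted.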